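`COC(=O)[CH:1]=[N+:4]=[N-:3].CC[C:6](C)=[CH2:7]`

Look at the ring of five atoms in which everything happens: C1, N4, N3, C7 and C6. Three of them come from `COC(=O)[CH:1]=[N+:4]=[N-:3]`, where C1 carries the ester group and N3 is the terminal nitrogen. The other two are the ends of the double bond in `CC[C:6](C)=[CH2:7]`: C6 bears a methyl and an ethyl group, C7 is the methylene end. What has to change? C1-C6 forms and N3-C7 forms, and C6-C7 and C1-N4 each drop to a single bond. The result is `CC[C@:6]1(C)[C@H:1](C(=O)OC)[N:4]=[N:3][CH2:7]1`.

There is one saddle point on the way to it. How high does it lie? You cannot answer before you have said what you are counting, and from where. For what comes now, the level is ωB97M-V/def2-TZVP//B3LYP-D3(BJ)/def2-SVP in the gas phase and the energies are given in electronic energy, unless something else is named; a barrier is counted from the separated molecules. For this saddle point the calculation finds a barrier in electronic energy above the separated molecules at ωB97M-V/def2-TZVP//B3LYP-D3(BJ)/def2-SVP in the gas phase that comes to 21.9 kcal/mol.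

Is that the only place to stand? You may choose a second starting point for the count. Seen from it, the same saddle point has a barrier in electronic energy above the complex of the two partners at ωB97M-V/def2-TZVP//B3LYP-D3(BJ)/def2-SVP in the gas phase that comes to 26.7 kcal/mol. You can put the same question to the method that supplied the geometries, and there counted from the complex of the two partners the barrier in electronic energy at B3LYP-D3(BJ)/def2-SVP in the gas phase is 6.7 kcal/mol higher than counted from the separated molecules. The depth of the complex is no sharp number here: in a double-zeta basis close partners borrow each other's basis functions, and that lowers both the complex and the transition state by a few kcal/mol against the separated molecules.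

Now keep the structures and change only the method. What does each one make of the same climb? The side-by-side view is this: keeping the structures of the saddle point and of the minima on both sides as B3LYP-D3(BJ)/def2-SVP gave them, the barrier in electronic energy above the separated molecules in the gas phase is 16.8 kcal/mol at B3LYP-D3(BJ)/def2-SVP, 20.1 kcal/mol at ωB97X-D/def2-SVP, 24.0 kcal/mol at ωB97X-D/def2-TZVP and 21.9 kcal/mol at ωB97M-V/def2-TZVP. Read against the method of the geometries, going from B3LYP-D3(BJ)/def2-SVP to ωB97X-D/def2-SVP//B3LYP-D3(BJ)/def2-SVP, in electronic energy in the gas phase, raises the barrier, counted from the separated molecules, by 3.3 kcal/mol. With the other basis set on that functional, going from B3LYP-D3(BJ)/def2-SVP to ωB97X-D/def2-TZVP//B3LYP-D3(BJ)/def2-SVP, in electronic energy in the gas phase, raises the barrier, counted from the separated molecules, by 7.3 kcal/mol.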